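`C[C:8](C)=[C:9]=O.FC[C:2]#[CH:4]`

Which bonds have to be made and broken between C8, C9, C2 and C4? You can read them off this reaction: `C[C:8](C)=[C:9]=O.FC[C:2]#[CH:4]>>C[C:8]1(C)[C:9](=O)[CH:4]=[C:2]1CF`. As drawn, from left to right, this step is a [2+2] cycloaddition of a ketene with an alkyne to a cyclobutenone.

Take the left-hand molecule. What is it? It is a ketene with two methyl groups on its end carbon: C8 carries both methyl groups and a double bond to C9, and C9 carries a double bond to the oxygen atom and nothing else. The right-hand molecule is a terminal alkyne. C4 carries the one alkyne hydrogen, C2 is the inner alkyne carbon, and a triple bond joins the two. C2 is also bonded to a methylene carbon with one fluorine atom on it, and this fluoromethyl group is the sole substituent of the alkyne.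

Which end of the alkyne meets which end of the ketene? The labels tell you. C8, the carbon with the two methyl groups, meets C2, the carbon with the fluoromethyl group. C9, the carbon with the oxygen atom, meets C4, the carbon with the hydrogen. So C8-C2 forms and C9-C4 forms: two new bonds. And what breaks? No bond is lost outright. C8-C9 drops to a single bond, and C4-C2 goes from a triple bond to a double bond. The carbon-oxygen double bond on C9 is drawn the same on both sides.

What is new in the product is a four-membered ring of C8, C9, C4 and C2. It is a ring ketone with one carbon-carbon double bond in it, and C8 now bears four carbon atoms.

In this class two molecules meet at the saddle point; level, geometries and harmonic frequencies: B3LYP-D3(BJ)/def2-SVP; ideal gases, 298.15 K, 1 atm each; barriers count from the separated molecules. The Gibbs free energy of activation is the electronic barrier plus the changes in zero-point energy and thermal enthalpy, plus the entropy term, which is minus the temperature times the change in entropy. This reaction's barrier: 20.2 kcal/mol in electronic energy, 31.8 kcal/mol in free energy; the correction is +11.6 kcal/mol. By itself the entropy term is +11.9 kcal/mol: two molecules that moved freely are one unit at the saddle point, and that motion is now vibration. Over 70 counted reactions of the class: a median of +11.9 kcal/mol, +10.2 kcal/mol to +13.6 kcal/mol for four in five; here it lies inside that range. A margin of 1.7 kcal/mol around the electronic barrier plus 11.9 kcal/mol took in at least four in five of these reactions: keep it for a further reaction. Here: 32.1 kcal/mol by the sum, 31.8 kcal/mol by the calculation: 0.3 kcal/mol apart, inside the margin.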